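In the reaction `COC(OC)[C:1]1=[CH:2][CH:5]=[CH:7][C:3](C)(C)[S:9]1>>COC(OC)[C:1](/[CH:2]=[CH:5]\[CH:7]=[C:3](C)C)=[S:9]`, sulfur S9 of the reactant is bonded to two ring carbons: C3, which carries two methyl groups and no hydrogen, and C1, which carries a dimethoxymethyl group. As drawn, from left to right, this step is a six-electron ring opening of a 2H-thiopyran, in which the bond from sulfur to the saturated ring carbon breaks, to an open-chain thiocarbonyl compound with a cis middle double bond. The six-membered ring of `COC(OC)[C:1]1=[CH:2][CH:5]=[CH:7][C:3](C)(C)[S:9]1` runs S9, C1, C2, C5, C7, C3, with double bonds drawn between C1 and C2 and between C5 and C7. C2, C5 and C7 each carry one hydrogen, and the exocyclic carbon on C1 bears two methoxy groups and one hydrogen. With the loss of S9-C3, the ring is open and the double bonds shift along the chain. S9-C1 rises to a double bond, and C2-C1 drops to a single bond. C5-C2 rises to a double bond, C7-C5 drops to a single bond, and C3-C7 rises to a double bond. New in the open chain are a terminal sulfur bonded to C1 alone and a chain end at C3, which bears its two methyl groups and a double bond to C7. The geometries come from B3LYP-D3(BJ)/def2-SVP; the barriers, electronic energies in the gas phase, count from the reactant at its lowest located minimum. From B3LYP-D3(BJ)/def2-SVP to B3LYP-D3(BJ)/def2-TZVP this step's barrier goes from 24.6 kcal/mol to 24.8 kcal/mol: by +0.2 kcal/mol. Among the 290 steps of its class computed alike the median move is +0.3 kcal/mol; between +0.1 kcal/mol and +0.7 kcal/mol lie eight of ten: this step lies inside that span. The class's median move is small, +0.3 kcal/mol, so it is the allowance that counts; what carries over to a next step computed alike is the barrier at B3LYP-D3(BJ)/def2-SVP plus the class's median, with an allowance of 0.4 kcal/mol, as an estimate of the barrier at B3LYP-D3(BJ)/def2-TZVP: of the steps counted, eight of ten or more bear that out. With nothing added this step's barriers at B3LYP-D3(BJ)/def2-SVP and at B3LYP-D3(BJ)/def2-TZVP lie 0.2 kcal/mol apart; adding the median gives 24.9 kcal/mol and leaves 0.1 kcal/mol: within the allowance. This step is itself among the 290 steps counted. B3LYP-D3(BJ)/def2-TZVP puts this step's barrier too low: on the same geometries ωB97M-V/def2-TZVP gives 32.8 kcal/mol.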